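`CC/[CH:2]=[N+:5](/C)[O-:6].FC(F)(F)[N:4]=[CH2:3]`

Let us take the two molecules on the board one at a time. In the left-hand one, C2 carries an ethyl group and one hydrogen and is doubly bonded to N5; N5 carries a methyl group and a formal positive charge, and O6 sits on N5 with a formal negative charge. In its partner, C3 is a methylene end doubly bonded to N4, and N4 carries the trifluoromethyl group. The step as drawn is `CC/[CH:2]=[N+:5](/C)[O-:6].FC(F)(F)[N:4]=[CH2:3]>>CC[C@@H:2]1[N:5](C)[O:6][CH2:3][N:4]1C(F)(F)F`.

The step drawn here, read from left to right, is a 1,3-dipolar cycloaddition of a nitrone to an imine.

Two bonds form, C2-N4 and O6-C3. C2-N5 and N4-C3 are drawn double on the left and single on the right: each drops to a single bond. The molecule on the right holds a five-membered ring. Going round it from C2 we meet N5, O6, C3 and N4, so the methyl group stays on the nitrogen next to the oxygen, and the trifluoromethyl group ends up on the nitrogen next to the carbon with the ethyl group. The formal charges of N5 and O6 are gone on the right, and C2 is now a stereocentre. The path we follow runs through the exo transition state.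

Throughout, energies are given in electronic energy at B3LYP-D3(BJ)/def2-SVP in the gas phase and a barrier is counted from the complex of the two partners, unless something else is named, and bond orders are Wiberg bond orders in the IAO basis and charges are IAO charges.

How long are C2-N4 and O6-C3 on the way up, and where does the energy stand? 24% into the stretch of the path in which the bonds change, the electronic energy at B3LYP-D3(BJ)/def2-SVP in the gas phase stands at 8.6 kcal/mol above the complex of the two partners; C2-N4 is 2.63 Å long (bond order 0.08), O6-C3 is 2.13 Å long (0.23).

Where does the transition state lie? The transition state lies at 52% of the stretch of the path in which the bonds change.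

How high is that transition state? The calculation finds a 15.0 kcal/mol barrier above the complex of the two partners, in electronic energy at B3LYP-D3(BJ)/def2-SVP in the gas phase. Right beside it stands a 14.7 kcal/mol barrier above the complex of the two partners, in electronic energy at ωB97M-V/def2-TZVP//B3LYP-D3(BJ)/def2-SVP in the gas phase.

How much of their change have the two forming bonds made at the transition state? The two forming bonds have made 42% of their change in bond order at the transition state, on average: by that measure (under 40% early, over 60% late) it is central; where it lies on the way, in per cent of the stretch, is another measure. The path runs in one stage.

What do C2-N4 and O6-C3 look like on the far side of the saddle point? 98% into the stretch of the path in which the bonds change, the electronic energy at B3LYP-D3(BJ)/def2-SVP in the gas phase stands at 6.4 kcal/mol below the complex of the two partners; C2-N4 is 1.64 Å long (bond order 0.84), O6-C3 is 1.44 Å long (0.94). At 98% of that stretch the path is not yet at its end: the energy there lies 8.8 kcal/mol above the minimum at the product end of the path. The calculation closes with a reaction energy that comes to -15.2 kcal/mol between the minima at the two ends of the path, in electronic energy at B3LYP-D3(BJ)/def2-SVP in the gas phase.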